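The forecaster could see the structures and the bonds that change, and it could see no number from the calculation. The step as drawn is `[CH3:9][OH:7].COC[C:2](C(C)C)=[O:5]>>[CH2:9]=[O:7].COC[C@@H:2](C(C)C)[OH:5]`.

The step drawn here, read from left to right, is an uncatalysed transfer of two hydrogens from an alcohol to a carbonyl group.

Partner A is `[CH3:9][OH:7]`, which bears H7, O7, H9 and C9, and partner B is `COC[C:2](=[O:5])C(C)C`, which bears C2 and O5.

What can be read from the drawing? In partner A, C9 carries H9 and O7, and O7 carries H7. In partner B, C2 carries a methoxymethyl group and an isopropyl group and is double-bonded to O5. Two bonds must form and two must break: H9 passes from C9 to C2, and H7 passes from O7 to O5. Meanwhile C9-O7 rises to a double bond and C2-O5 drops to a single bond. In the alcohol on the right, C2 is a stereocentre as drawn.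

How high should the barrier be? The forecaster reasoned that the step would have no metal or base to polarise the hydroxyl group. It reasoned that the methanol carbon would have no donors to stabilise the positive character as the hydride left. The forecaster thought that the carbonyl product would be a poor one, so that thermodynamics would give no help. The isopropyl group should make C2 slightly less electrophilic, and the methoxymethyl group should offer a little electrostatic assistance. The forecaster concluded with a single figure for the barrier.

What should the proton be doing at the saddle point? The forecaster pictured O7-H7 as stretched, and it expected O7-H7 to be the shorter of the two contacts to H7. The forecaster concluded that the hydride shift would be the controlling part of the step, and that the transition state would be central.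

Now to the calculation, which locates a saddle point with a single imaginary frequency of 1429i cm-1, and the path has a single stage.

What happens to the proton? The bond that H7 leaves starts with O7-H7 measuring 0.97 Å at the reactant end of the path. The optimised structure then has O7-H7 measuring 1.23 Å at the transition state, and the forecast of 1.15 Å for O7-H7 was 0.08 Å too short, which counts as a hit.

And on the receiving oxygen? The same structure has H7-O5 measuring 1.16 Å.

The forecast of 1.25 Å for H7-O5 was 0.09 Å too long, which counts as a hit. However, the guess that O7-H7 would be the shorter contact to H7 does not hold.

The finished alcohol group has H7-O5 measuring 0.97 Å at the product end of the path.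

What of H9? The path begins with H9-C9 measuring 1.11 Å at the reactant end of the path and ends with H9-C2 measuring 1.11 Å at the product end of the path. The saddle point in between has H9-C9 measuring 1.34 Å at the transition state and H9-C2 measuring 1.34 Å.

The charges are IAO charges and the bond orders are of Wiberg's kind, in the IAO basis, at B3LYP-D3(BJ)/def2-SVP.

How far has each bond come? Around H9 the optimised structure has H9-C9 with a bond order of 0.48 at the transition state and H9-C2 with a bond order of 0.45. At the transition state, H9-C9 and H9-C2 are about equally far along. Around H7 it has O7-H7 with a bond order of 0.40 at the transition state and H7-O5 with a bond order of 0.48. At the transition state, H7-O5 and O7-H7 are about equally far along. The two carbon-oxygen bonds stand with C9-O7 with a bond order of 1.35 at the transition state and C2-O5 with a bond order of 1.27. Across the reacting hydrogens, the four forming and breaking bonds have made 52% of their change in bond order on average.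

The blind forecast that the transition state would be central holds: the saddle point is central.

Which way does electron density move? Among the frontier orbitals, the gap from the HOMO of partner B to the LUMO of partner A at B3LYP-D3(BJ)/def2-SVP, 8.2 eV, is larger than the gap from the HOMO of partner A to the LUMO of partner B at B3LYP-D3(BJ)/def2-SVP, 6.8 eV. At the saddle point, partner A has given up 0.19 e of charge at the transition state, and partner B has taken up 0.19 e of charge at the transition state. The carbonyl carbon goes from a charge of 0.40 e on C2 at the reactant end of the path to a charge of 0.27 e on C2 at the transition state, and its oxygen goes from a charge of -0.41 e on O5 at the reactant end of the path to a charge of -0.49 e on O5 at the transition state.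

What does it cost to reach this geometry? The level is ωB97M-V/def2-TZVP//B3LYP-D3(BJ)/def2-SVP in the gas phase and the energies are given in free energy (harmonic, 1 M), unless something else is named; a barrier is counted from the complex of the two partners. The cost splits between the two molecules: the electronic distortion energy of partner A at B3LYP-D3(BJ)/def2-SVP in the gas phase, 52.1 kcal/mol, is larger than that of partner B, 16.9 kcal/mol. The 52.1 kcal/mol of electronic energy to distort partner A, the 16.9 kcal/mol of electronic energy to distort partner B and the electronic interaction energy of -47.5 kcal/mol between them add up to the barrier of 21.5 kcal/mol in electronic energy above the separated molecules at B3LYP-D3(BJ)/def2-SVP in the gas phase.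

Where does the path end, and how high is the pass? The far end lies at a 10.8 kcal/mol reaction energy in free energy (harmonic, 1 M) between the minima at the two ends of the path at ωB97M-V/def2-TZVP//B3LYP-D3(BJ)/def2-SVP in the gas phase. For the climb itself, the calculation arrives at a barrier in free energy (harmonic, 1 M) above the complex of the two partners at ωB97M-V/def2-TZVP//B3LYP-D3(BJ)/def2-SVP in the gas phase that comes to 36.5 kcal/mol.

The blind forecast of 44.0 kcal/mol for the barrier in free energy (harmonic, 1 M) above the complex of the two partners at ωB97M-V/def2-TZVP//B3LYP-D3(BJ)/def2-SVP in the gas phase was 7.5 kcal/mol too high.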